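Student: Which bonds have to be made and broken to get from left to right in `CCc1cccc([C:9]#[N+:7][S-:5])c1.Cl[C:4]#[CH:6]>>CCc1cccc(-[c:9]2[n:7][s:5][c:4](Cl)[cH:6]2)c1`?

Tutor: Two bonds form, C9-C6 and S5-C4. The step drawn here, read from left to right, is a 1,3-dipolar cycloaddition of a nitrile sulfide to an alkyne. On the left, C9 carries a phenyl ring with an ethyl group in the meta position and is triply bonded to N7, which bears the formal positive charge. N7 is joined to S5, which bears the formal negative charge. In the alkyne, C4 carries the chlorine and C6 the hydrogen. The new bond C9-C6 joins the carbon end of the nitrile sulfide to the hydrogen-bearing alkyne carbon, and the new bond S5-C4 joins its sulfur end to the chlorine-bearing one. No bond is drawn as breaking outright: C9-N7 and C6-C4, both drawn triple on the left, are ring bonds on the right. Both formal charges are gone from the product as drawn. The atoms C9, N7, S5, C4 and C6 make up its five-membered ring, an isothiazole.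

One level serves throughout, B3LYP-D3(BJ)/def2-SVP, and the energies are electronic; the geometries are those optimised in the gas phase, and a solvent model enters by single-point energies on them; barriers are heights above the separated molecules. This step has a barrier of 8.5 kcal/mol in the gas phase and one of 10.6 kcal/mol in a conductor-like polarizable continuum model of acetonitrile: a change of +2.1 kcal/mol. Across the 413 steps counted in this class, the same change of medium shifts the barrier by +2.5 kcal/mol in the median, and by +1.9 kcal/mol to +3.8 kcal/mol in eight of ten; this step, itself counted, lies within that span. With a further step of the class in view, its barrier in the gas phase plus 2.5 kcal/mol stands for the one in the conductor-like model of acetonitrile, in most cases within 1.3 kcal/mol, the span's greatest distance from the median; the margin speaks of the shift alone and leaves open whether the continuum model is right; more than half of the median shift is margin here (1.3 kcal/mol of 2.5 kcal/mol): the direction carries to a further step, the size much less so. Taking this step as the case, 8.5 kcal/mol plus 2.5 kcal/mol is 11.0 kcal/mol, while the conductor-like model of acetonitrile gives 10.6 kcal/mol; the two lie 0.4 kcal/mol apart, inside the margin; had nothing been added, 2.1 kcal/mol would lie between the two.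

How often such an estimate holds was counted on some computed cases of the class; for further cases it may hold less often.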